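In `C[SiH:9](C)[O:7]/[CH:8]=[CH:1]\[C:4](c1ccc(F)cc1)=[O:2]>>C[SiH:9](C)[O:2]/[C:4](c1ccc(F)cc1)=[CH:1]\[CH:8]=[O:7]`, the bond to be made is O2-Si9 and the bond to be broken is O7-Si9. As drawn, from left to right, this step is a 1,5-shift of a silyl group between the two oxygens of a silyl enol ether of a 1,3-dicarbonyl compound.

What does the reactant hold? The silicon atom Si9 carries two methyl groups, one hydrogen and O7. O7 is the enol ether oxygen, and it joins Si9 to C8. C8 bears one hydrogen and is double-bonded to C1, which also bears one hydrogen. C1 is joined to C4, the carbonyl carbon, which holds O2 by a double bond and carries the para-fluorophenyl group. As drawn, O7 and C4 stand on the same side of the C1-C8 double bond.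

How are the two oxygens linked? The chain O7, C8, C1, C4, O2 puts three carbons between them. Si9 stands on O7 at one end of this chain, and O2 at the other end bears no silicon.

What happens to the bonds of the chain? O2-C4 drops to a single bond and C4-C1 rises to a double bond. C1-C8 drops to a single bond and C8-O7 rises to a double bond. The two methyl groups and the hydrogen stay on Si9 throughout.

What is new in the product? In `C[SiH:9](C)[O:2]/[C:4](=[CH:1]\[CH:8]=[O:7])c1ccc(F)cc1`, the silicon group stands on O2, and C4 now bears that silyloxy oxygen, the para-fluorophenyl group and the double bond to C1. C8 is now an aldehyde carbon, holding O7 and one hydrogen. As drawn, O2 and C8 stand on the same side of the C4-C1 double bond.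

Barriers from the reactant at its lowest located minimum, in electronic energy, in the gas phase, on geometries optimised at B3LYP-D3(BJ)/def2-SVP.

This step's barrier is 8.2 kcal/mol at B3LYP/def2-SVP and 7.4 kcal/mol at B3LYP-D3(BJ)/def2-SVP: it moves by -0.8 kcal/mol. Eight of ten of the 100 steps of its class computed alike show a move between -0.9 kcal/mol and +0.4 kcal/mol, with a median of -0.3 kcal/mol: this step lies inside that span. Between B3LYP/def2-SVP and B3LYP-D3(BJ)/def2-SVP the class's median move is small, -0.3 kcal/mol: on a next step of this class computed alike it is the allowance that counts: 0.7 kcal/mol around the barrier at B3LYP/def2-SVP with the median added, as in eight of ten or more of these steps. For this step too the sum came within the allowance: 7.9 kcal/mol, 0.5 kcal/mol from its barrier at B3LYP-D3(BJ)/def2-SVP; with nothing added the two barriers lie 0.8 kcal/mol apart; this step is itself among the 100 steps counted.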